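Starting from the drawing, `C[C:7](=O)[OH:5].CO[CH:9]=[CH2:1]>>CO[CH:9]([C:7](C)=O)[CH2:1][OH:5]`: a methoxy group sits on C9 of the vinyl ether, and a methyl group and a carbonyl oxygen sit on C7 of the acid. A class here gathers steps in which the same bonds change; in this step a carbon-carbon bond forms, a carbon-oxygen bond forms, a carbon-oxygen bond breaks and a carbon-carbon double bond becomes a single bond; its fellow members are steps that start from two molecules, from a public data set, recomputed here. Membership goes by the changing bonds and by which of them share an atom, not by what else the molecules bear; the largest member has 10 non-hydrogen atoms. The acid, `C[C:7](=O)[OH:5]`, is acetic acid: C7 is its carboxyl carbon, and O5 is its hydroxyl oxygen, bonded to C7 and bearing the acid's one acidic hydrogen. The other partner, `[CH2:1]=[CH:9]OC`, is methyl vinyl ether: C9 and C1 are the two carbons of its double bond, with C9 bearing the ether oxygen and one hydrogen, and C1 a methylene end with two hydrogens. Two bonds form and one breaks. C9-C7 forms, joining the carboxyl carbon to the oxygen-bearing vinyl carbon. C7-O5 breaks, taking the hydroxyl oxygen off the carboxyl carbon, and C1-O5 forms, placing that oxygen on the methylene end. C9-C1 drops to a single bond. At the saddle point, C9, C7, O5 and C1 make up a ring of four atoms. The new bonds in the product, `CO[CH:9]([CH2:1][OH:5])[C:7](C)=O`, give a ketone carbon at C7, bearing the methyl group, the carbonyl oxygen and C9. C9 now bears the acetyl group, the methoxy group, one hydrogen and C1, and C1 bears a hydroxyl group. Both barriers count from the separated molecules, at B3LYP-D3(BJ)/def2-SVP, with geometries and harmonic frequencies of that level, as ideal gases at 298.15 K and 1 atm each; in this class two molecules meet at the saddle point. A Gibbs free energy of activation adds to the electronic barrier the changes in zero-point energy, thermal enthalpy and, times minus the temperature, entropy. This step has an electronic barrier of 64.6 kcal/mol; in free energy it stands at 77.5 kcal/mol: a correction of +12.9 kcal/mol. Taken alone the entropy term amounts to +13.6 kcal/mol; joining two freely moving molecules into one unit at the saddle point trades translation and rotation for vibration. In the 170 steps counted for this class the median correction is +12.6 kcal/mol, four in five from +9.8 kcal/mol to +14.2 kcal/mol; this step's correction lies inside that range. A margin of 2.8 kcal/mol around the electronic barrier plus 12.6 kcal/mol took in at least four in five of these steps: keep it for a further step. The rule's answer for this step is 77.2 kcal/mol, the calculated barrier 77.5 kcal/mol; they part by 0.3 kcal/mol: inside the margin.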